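`c1csc([C:1]#[N+:9][O-:6])c1.CCC[CH:4]=[CH2:5]`

The bonds to be made are C1-C4 and O6-C5, and both can be read from the drawn reaction `c1csc([C:1]#[N+:9][O-:6])c1.CCC[CH:4]=[CH2:5]>>CCC[C@@H:4]1[C:1](c2cccs2)=[N:9][O:6][CH2:5]1`. C1 is the carbon that carries the thiophene ring, and the chain continues from it through N9 to O6, with N9 bearing the formal positive charge and O6 the formal negative one. C4 is the alkene carbon that carries the propyl chain, and C5 is its methylene end. No pair of atoms loses its connection outright. C1-N9 is drawn triple on the left and double on the right, and C4-C5 drops to a single bond. Both formal charges are gone from the product, a five-membered ring of C1, N9, O6, C5 and C4, with the thiophene ring on C1 and the propyl chain on C4. The step drawn here, read from left to right, is a 1,3-dipolar cycloaddition of a nitrile oxide to an alkene.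

How high is the barrier to this step? What is the energy counted from, and how far does the number move when the same structures are taken to another level of theory?

Unless something else is named, an energy here is an electronic energy at ωB97M-V/def2-TZVP on geometries from B3LYP-D3(BJ)/def2-SVP in the gas phase and a barrier is counted from the separated molecules. The calculation assigns the step a barrier of 14.4 kcal/mol in electronic energy above the separated molecules at ωB97M-V/def2-TZVP//B3LYP-D3(BJ)/def2-SVP in the gas phase. The two partners also form a complex, and that minimum is a second starting point. Counted from it, the same saddle point has a barrier of 17.9 kcal/mol in electronic energy above the complex of the two partners at ωB97M-V/def2-TZVP//B3LYP-D3(BJ)/def2-SVP in the gas phase. How far apart do the two zeros lie? Counted from the complex of the two partners the barrier in electronic energy at B3LYP-D3(BJ)/def2-SVP in the gas phase is 5.4 kcal/mol higher than counted from the separated molecules. The depth of the complex is no sharp number here: in a double-zeta basis close partners borrow each other's basis functions, and that lowers both the complex and the transition state by a few kcal/mol against the separated molecules.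

The second variable is the level of theory, with the structures held fixed. Level after level on the same structures (the saddle point and the minima on both sides, from B3LYP-D3(BJ)/def2-SVP), the barrier in electronic energy above the separated molecules in the gas phase reads 10.1 kcal/mol at B3LYP-D3(BJ)/def2-SVP, 14.1 kcal/mol at M06-2X/6-31G(d), 14.8 kcal/mol at ωB97X-D/6-311+G(d,p), 14.1 kcal/mol at ωB97X-D/def2-SVP and 14.4 kcal/mol at ωB97M-V/def2-TZVP. Offsets state the same comparison pair by pair. With B3LYP-D3(BJ)/def2-SVP as the reference, M06-2X/6-31G(d)//B3LYP-D3(BJ)/def2-SVP gives a barrier, counted from the separated molecules, that is 4.0 kcal/mol higher, in electronic energy in the gas phase. Next, with B3LYP-D3(BJ)/def2-SVP as the reference, ωB97X-D/def2-SVP//B3LYP-D3(BJ)/def2-SVP gives a barrier, counted from the separated molecules, that is 4.0 kcal/mol higher, in electronic energy in the gas phase. Finally, with B3LYP-D3(BJ)/def2-SVP as the reference, ωB97X-D/6-311+G(d,p)//B3LYP-D3(BJ)/def2-SVP gives a barrier, counted from the separated molecules, that is 4.7 kcal/mol higher, in electronic energy in the gas phase.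

Where does the step lead, once the ring is closed? The path has a reaction energy of -37.0 kcal/mol in electronic energy between the minima at the two ends of the path at B3LYP-D3(BJ)/def2-SVP in the gas phase. It ends with a reaction energy of -45.8 kcal/mol in electronic energy between the minima at the two ends of the path at ωB97M-V/def2-TZVP//B3LYP-D3(BJ)/def2-SVP in the gas phase.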